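The reaction as drawn is `CO[B:6](OC)[CH2:1][C:9](c1ccoc1)=[O:8]>>CO[B:6](OC)[O:8][C:9](c1ccoc1)=[CH2:1]`. On the left, the boron atom B6 carries two methoxy groups and a single bond to the methylene carbon C1. C1 is joined to the carbonyl carbon C9, and C9 bears the carbonyl oxygen O8 and a furan ring, bonded through a ring carbon. Boron and the carbonyl oxygen both stand on the chain B6, C1, C9, O8, with O8 three bonds away from B6 along that chain. On the right, B6 still carries both methoxy groups, its third bond now goes to O8, and C1 is a terminal methylene end on C9. C1 has two hydrogens on both sides of the arrow; its heavy-atom partners are B6 and C9 on the left, and C9 alone on the right. The oxygen O8 has one partner on the left, C9, and two on the right, C9 and B6. The furan ring and the methoxy groups keep their bonds as drawn. As drawn, from left to right, this step is a 1,3-shift of boron from carbon to oxygen in an alpha-boryl ketone. B6-O8 forms and B6-C1 breaks. As drawn, C1-C9 rises to a double bond and C9-O8 drops to a single bond. Both drawn structures show boron with three bonds.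

For this path, energies are given in electronic energy at B3LYP-D3(BJ)/def2-SVP in the gas phase and a barrier is counted from the minimum at the reactant end of the path, unless something else is named. Charges are IAO charges and bond orders are Wiberg bond orders in the IAO basis. The path runs in one stage. The bonds to look at along the path are B6-O8 and B6-C1. 26% into the stretch of the path in which the bonds change, the electronic energy at B3LYP-D3(BJ)/def2-SVP in the gas phase stands at 17.2 kcal/mol above the minimum at the reactant end of the path; B6-O8 is 2.07 Å long (bond order 0.21), B6-C1 is 1.63 Å long (0.86). Where does the transition state lie on this path? The transition state lies at 58% of the stretch of the path in which the bonds change. What lengths and bond orders do B6-O8 and B6-C1 have at that point? 58% into the stretch of the path in which the bonds change, the electronic energy at B3LYP-D3(BJ)/def2-SVP in the gas phase stands at 25.0 kcal/mol above the minimum at the reactant end of the path; B6-O8 is 1.61 Å long (bond order 0.62), B6-C1 is 1.84 Å long (0.58). How far have the bond changes come at the transition state? Judged by how far the bond changes have come at the transition state, 49% on average (under 40% early, over 60% late), the transition state is central; the per cent of the stretch says where it lies on the way, which is another measure. How high is the barrier? The calculation gives a barrier that comes to 25.0 kcal/mol above the minimum at the reactant end of the path, in electronic energy at B3LYP-D3(BJ)/def2-SVP in the gas phase. Beside it stands a barrier that comes to 23.5 kcal/mol above the minimum at the reactant end of the path, in electronic energy at ωB97M-V/def2-TZVP//B3LYP-D3(BJ)/def2-SVP in the gas phase.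

The next look goes to B6 and its two partners, O8 and C1. 75% into the stretch of the path in which the bonds change, the electronic energy at B3LYP-D3(BJ)/def2-SVP in the gas phase stands at 15.5 kcal/mol above the minimum at the reactant end of the path; B6-O8 is 1.49 Å long (bond order 0.81), B6-C1 is 2.12 Å long (0.21). At 75% of that stretch the path is not yet at its end: the energy there lies 25.1 kcal/mol above the minimum at the product end of the path. The calculation assigns the step a reaction energy that comes to -9.6 kcal/mol between the minima at the two ends of the path, in electronic energy at B3LYP-D3(BJ)/def2-SVP in the gas phase.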